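I take the bonds in `C(N)(c1c([c:6]ccc1)N(C(c1cccc2c1cccc2)=O)C[CH:1]=[CH2:7])=O>>C1[CH:1][CH2:7][c:6]2cccc(c2N1C(c1c2ccccc2ccc1)=O)C(=O)N`. C7-C6 has to form. C7-C1 drops to a single bond. Nothing is drawn as breaking.

Now the surroundings. C6 is the radical carbon of the benzene ring. Its ring neighbour carries a nitrogen. That nitrogen bears the allyl chain, whose terminal carbon is C7, and a carbonyl group joined to a naphthalene ring. The other ring neighbour of the nitrogen-bearing carbon carries the primary amide group. In the product, C1 carries the unpaired electron. The drawing shows a closure of a six-membered ring by an aryl radical on an allyl group.

I have three questions. How long is the forming bond at the saddle point? Has C7-C1 moved away from its length in the reactant? How large is the barrier? I go to the transition state now.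

The optimised saddle point shows a C7-C6 separation of 2.33 Å in the transition structure and C7-C1 at 1.34 Å at the saddle. In the reactant I find C7-C1 at 1.32 Å at the path's reactant end.

Now the energy, and I fix one convention: the scale is gas-phase electronic energy, from the reactant-side minimum. The coordinates and energies were computed with the neural network potential OrbMol v2. How high is the climb? I get a 4.7 kcal/mol barrier. A single initial conformer underlies the barrier.

One thing remains: where does the step end? I look at the product. It has C7-C6 of length 1.51 Å at the product end and C7-C1 at 1.49 Å at the product end. For the whole step I write down a reaction energy that comes to -39.5 kcal/mol between the path's two minima. The potential stands in for ωB97M-V with def2-TZVPD.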